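A: Start with what the forecaster could see. It had the two drawn structures, `CN(N)NCO` and `CN(N)CNO`, the list of bonds that change, the level and the medium. It saw no energy, no length and no geometry of any saddle point.

B: And what do the structures alone say?

A: The labelled reaction is `C[N:3](N)[NH:8][CH2:6][OH:9]>>C[N:3](N)[CH2:6][NH:8][OH:9]`. N8 is joined to N3 on one side and to the methylene carbon C6 on the other, and C6 carries the hydroxyl oxygen O9. In the product C6 is joined to N3, and N8 carries O9. The link between C6 and N8 is drawn in both structures. Two bonds form and two break. C6-N3 forms, N8-O9 forms, C6-O9 breaks, N3-N8 breaks.

B: Four reacting atoms, then. What did the forecaster make of that?

A: The forecaster pictured one transition state in which the two groups swap places across the retained link. It reasoned that the orbitals of the migrating groups would overlap poorly in a square arrangement, so the barrier should be costly. It thought that the lone pair on N8 could help the hydroxyl group to leave, and that the nitrogen-nitrogen bond should be cheap to break. Even with that help the forecaster expected a barrier in the range it thought typical of such shifts.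

B: And the geometry?

A: The forecaster expected the breaking carbon-oxygen bond to be clearly stretched. The forming nitrogen-oxygen bond should be somewhat shorter than that, the forecaster argued, since both atoms are small and bond making would be partway along. It judged that the bonds traded should leave the step near thermoneutral or mildly uphill, so the saddle point should be central.

B: Good. Take the geometry before any energy. Where does the carbon-oxygen bond begin?

A: The optimised structures have C6-O9 measuring 1.40 Å at the reactant end of the path, and then C6-O9 measuring 2.02 Å at the transition state. On this length, the forecast of 2.02 Å for C6-O9 is exactly the calculated value and counts as a hit.

B: Now the new bond to oxygen.

A: The saddle point shows N8-O9 measuring 2.11 Å, against N8-O9 measuring 1.43 Å at the product end of the path. The blind forecast of 1.90 Å for N8-O9 at the transition state is 0.21 Å shorter than the calculated value.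

B: The other two bonds had no guess attached, but I want them for the ring.

A: The reacting atoms form a ring of four atoms at the saddle point. In it the calculation finds C6-N3 measuring 1.71 Å and N3-N8 measuring 1.84 Å. The stationary point has a single imaginary frequency of 897i cm-1.

B: Which stretches carry that mode?

A: Of the stretching of the four forming and breaking bonds in the imaginary mode, C6-O9 makes up 36%, and of the stretching of the four forming and breaking bonds in the imaginary mode, C6-N3 makes up 36%.

B: Lengths of unlike bonds are awkward to set side by side. Is there a common scale?

A: Yes, with one convention: by bond order is meant the Wiberg bond order in the IAO basis, by charge the IAO charge, at B3LYP-D3(BJ)/def2-SVP. On that scale C6-O9 has covered 73% of the way to its product bond order at the transition state, while N8-O9 has covered 26% of the way to its product bond order.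

B: And the pair around N3?

A: C6-N3 has covered 56% of the way to its product bond order, and N3-N8 has covered 47% of the way to its product bond order.

B: What happens to O9 while it is between its two partners?

A: The oxygen begins as O9 with a charge of -0.53 e at the reactant end of the path and is found as O9 with a charge of -0.75 e at the transition state.

B: Does the path break into parts?

A: Along the path the bonds change in one stage, and along the path C6-O9 changes before N8-O9.

B: How far along is the saddle point as a whole?

A: The four forming and breaking bonds have made 51% of their change in bond order on average at the transition state. As to its place on the path, the blind forecast that the transition state would be central holds: the saddle point is central.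

B: Then the energies. State the convention once.

A: Here energies are given in electronic energy at ωB97M-V/def2-TZVP//B3LYP-D3(BJ)/def2-SVP in the gas phase, unless something else is named, and a barrier is counted from the minimum at the reactant end of the path. Between the two ends the computation has a 16.6 kcal/mol reaction energy in electronic energy between the minima at the two ends of the path at ωB97M-V/def2-TZVP//B3LYP-D3(BJ)/def2-SVP in the gas phase. At this level the step is further uphill than the forecaster expected.

B: How high is the climb, and does it depend on the functional?

A: The geometry level itself yields a barrier of 93.1 kcal/mol in electronic energy above the minimum at the reactant end of the path at B3LYP-D3(BJ)/def2-SVP in the gas phase. A second functional on the same structures returns a barrier of 99.6 kcal/mol in electronic energy above the minimum at the reactant end of the path at M06-2X/def2-TZVP//B3LYP-D3(BJ)/def2-SVP in the gas phase.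

B: And the reference value?

A: That comes out as a barrier of 96.0 kcal/mol in electronic energy above the minimum at the reactant end of the path at ωB97M-V/def2-TZVP//B3LYP-D3(BJ)/def2-SVP in the gas phase. For the height, the blind forecast of 52.0 kcal/mol for the barrier in electronic energy above the minimum at the reactant end of the path at ωB97M-V/def2-TZVP//B3LYP-D3(BJ)/def2-SVP in the gas phase lies 44.0 kcal/mol under the calculated value.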